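In `CC[C:2]#[N+:6][N-:5]C.FC(F)(F)[C:4]#[N:3]>>CC[c:2]1[n:6][n:5](C)[c:4](C(F)(F)F)[n:3]1`, the bonds to be made are C2-N3 and N5-C4. No bond has to break outright, yet C2-N6 and N3-C4, drawn as triple bonds on the left, stand as ring bonds on the right. An ethyl group sits on C2, a methyl group on N5 and the trifluoromethyl group on C4. The product is a five-membered ring. As drawn, from left to right, this step is a 1,3-dipolar cycloaddition of a nitrile imine to a nitrile. Partner A is `CC[C:2]#[N+:6][N-:5]C`, which bears C2, N5 and N6, and partner B is `[N:3]#[C:4]C(F)(F)F`, which bears N3 and C4.

What lies between the two ends of the path, one saddle point or a chain of them? In the calculation, the path runs in one stage, with a single imaginary frequency of 218i cm-1 at the saddle point.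

How far apart do the reacting atoms stand there? The optimised structure has C2-N3 at 2.40 Å and N5-C4 at 2.15 Å at the transition state. The same two distances then reach a C2-N3 distance of 1.37 Å at the product end of the path and an N5-C4 distance of 1.36 Å.

How is the stretching in the imaginary mode shared out between the two new bonds? C2-N3 makes up 57% of the stretching of the two forming bonds in the imaginary mode, and N5-C4 makes up 43% of the stretching of the two forming bonds in the imaginary mode.

How much of each new bond exists at that point? The charges are IAO charges and the bond orders are of Wiberg's kind, in the IAO basis, at B3LYP-D3(BJ)/def2-SVP. The two new bonds appear as C2-N3 with a bond order of 0.16 at the transition state and N5-C4 with a bond order of 0.25. Counted as progress, C2-N3 has made 12% of its change in bond order, and N5-C4 has made 18% of its change in bond order. The two triple bonds of the drawing appear as C2-N6 with a bond order of 2.19 and N3-C4 with a bond order of 2.64.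

Where on the path does that place the saddle point? On average the two forming bonds stand at 15% of their change in bond order, and the saddle point is early.

Which partner hands charge to the other along the way? Partner A has given up 0.19 e of charge at the transition state, and partner B has taken up 0.19 e of charge at the transition state. On partner A the path sets a charge of -0.03 e on C2 at the reactant end of the path beside a charge of 0.11 e on C2 at the transition state. On partner B it sets a charge of -0.19 e on N3 at the reactant end of the path beside a charge of -0.27 e on N3 at the transition state. Among the frontier orbitals of the two molecules, the gap from the HOMO of partner B to the LUMO of partner A at B3LYP-D3(BJ)/def2-SVP, 10.5 eV, is larger than the gap from the HOMO of partner A to the LUMO of partner B at B3LYP-D3(BJ)/def2-SVP, 4.8 eV.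

What does it cost to bend each partner into the shape of the saddle point? What follows is electronic energy at ωB97X-D/def2-SVP on geometries from B3LYP-D3(BJ)/def2-SVP in the gas phase wherever nothing else is named, with each barrier counted from the complex of the two partners. On that cost, the electronic distortion energy of partner B at B3LYP-D3(BJ)/def2-SVP in the gas phase, 5.6 kcal/mol, is smaller than that of partner A, 10.5 kcal/mol. Against it stands an electronic interaction energy of -21.0 kcal/mol between the two distorted partners at the transition state at B3LYP-D3(BJ)/def2-SVP in the gas phase.

How high is the climb from the complex of the two partners? The calculation gives a 5.3 kcal/mol barrier in electronic energy above the complex of the two partners at ωB97X-D/def2-SVP//B3LYP-D3(BJ)/def2-SVP in the gas phase.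

Where does the step end? The computed path closes with a -95.8 kcal/mol reaction energy in electronic energy between the minima at the two ends of the path at ωB97X-D/def2-SVP//B3LYP-D3(BJ)/def2-SVP in the gas phase. For steps of this kind the more reliable ωB97M-V/def2-TZVP puts the reaction energy about 6 kcal/mol higher than ωB97X-D/def2-SVP does, which would make it about -90 kcal/mol for this step.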